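How high is the barrier for this step, and where do I count it from?

Let us read the drawing first: `N#Cc1ccc([N+:7]#[C-:9])cc1.CS[c:4]1[n:10][n:3][c:5](SC)[n:2][n:6]1>>CS[C@@:4]12[C:9](=[N:7]c3ccc(C#N)cc3)[C@@:5](SC)([N:3]=[N:10]1)[N:2]=[N:6]2`. C4 and C5 each carry a methylthio group and sit across the ring from one another. C4 has N6 and N10 as ring neighbours, and C5 has N2 and N3. C9 is the terminal isocyanide carbon, bonded to N7, and N7 bears the aryl ring with its para cyano group. C9-C4 and C9-C5 form, so C9 comes to bridge the two ring carbons. In the product N6-N2 and N3-N10 are drawn as double bonds, and C9 carries a double bond to N7.

The step drawn here, read from left to right, is a [4+1] cycloaddition of an isocyanide to a 1,2,4,5-tetrazine.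

What would one expect from these structures? The forecaster reasoned that the cyano group would drain electron density from C9 and weaken its lone-pair donation. It reasoned that the flat ring would have to distort into a boat. The forecaster expected both to add to the barrier. For the reaction energy, the forecaster reasoned that the two new carbon-carbon single bonds and the relaxing triple bond should count in favour. It expected a cost from the lost ring stabilization and the bridged bicycle. It expected the bonds formed to outweigh that cost, so the step should end below the separated molecules.

Now we can turn to energies. Unless something else is named, an energy here is an electronic energy at ωB97M-V/def2-TZVP on geometries from B3LYP-D3(BJ)/def2-SVP in the gas phase and a barrier is counted from the separated molecules.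

The step faces a barrier of 20.2 kcal/mol in electronic energy above the separated molecules at ωB97M-V/def2-TZVP//B3LYP-D3(BJ)/def2-SVP in the gas phase. The blind forecast of 22.0 kcal/mol for the barrier in electronic energy above the separated molecules at ωB97M-V/def2-TZVP//B3LYP-D3(BJ)/def2-SVP in the gas phase lies 1.8 kcal/mol over the calculated value and counts as a hit.

That is only the first of several kinds of energy. With zero-point energy the climb comes out as a barrier of 20.7 kcal/mol in electronic energy with zero-point energy above the separated molecules at ωB97M-V/def2-TZVP//B3LYP-D3(BJ)/def2-SVP in the gas phase. Enthalpy gives a barrier of 20.5 kcal/mol in enthalpy above the separated molecules at ωB97M-V/def2-TZVP//B3LYP-D3(BJ)/def2-SVP in the gas phase. Free energy gives a barrier of 32.0 kcal/mol in free energy (harmonic, 1 atm) above the separated molecules at ωB97M-V/def2-TZVP//B3LYP-D3(BJ)/def2-SVP in the gas phase.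

The treatment of low modes after Grimme gives each vibration an entropy between that of a harmonic oscillator and that of a free rotor, closer to the rotor the softer the vibration, while zero-point energy and enthalpy stay harmonic. That treatment yields a barrier of 34.1 kcal/mol in free energy (low modes after Grimme, 1 atm) above the separated molecules at ωB97M-V/def2-TZVP//B3LYP-D3(BJ)/def2-SVP in the gas phase. Under the other standard state, the harmonic treatment gives a barrier of 30.1 kcal/mol in free energy (harmonic, 1 M) above the separated molecules at ωB97M-V/def2-TZVP//B3LYP-D3(BJ)/def2-SVP in the gas phase, and the low-mode treatment gives a barrier of 32.2 kcal/mol in free energy (low modes after Grimme, 1 M) above the separated molecules at ωB97M-V/def2-TZVP//B3LYP-D3(BJ)/def2-SVP in the gas phase.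

Now for your second question, the zero of the count. The two partners can first form a complex, and that minimum is a starting point of its own. Counting from it gives a barrier of 25.2 kcal/mol in electronic energy above the complex of the two partners at ωB97M-V/def2-TZVP//B3LYP-D3(BJ)/def2-SVP in the gas phase. The same zero in free energy gives a barrier of 27.7 kcal/mol in free energy (harmonic, 1 M) above the complex of the two partners at ωB97M-V/def2-TZVP//B3LYP-D3(BJ)/def2-SVP in the gas phase. Counted from the complex of the two partners the barrier in electronic energy at B3LYP-D3(BJ)/def2-SVP in the gas phase is 7.6 kcal/mol higher than counted from the separated molecules. The depth of the complex is no sharp number here: in a double-zeta basis close partners borrow each other's basis functions, and that lowers both the complex and the transition state by a few kcal/mol against the separated molecules.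

Last comes where the step leads. The path shows a reaction energy of 2.2 kcal/mol in electronic energy between the minima at the two ends of the path at ωB97M-V/def2-TZVP//B3LYP-D3(BJ)/def2-SVP in the gas phase. It also shows a reaction energy of 7.5 kcal/mol in electronic energy between the minima at the two ends of the path at B3LYP-D3(BJ)/def2-SVP in the gas phase. The step has a reaction energy of -2.8 kcal/mol in electronic energy between the separate, relaxed molecules of the two sides at ωB97M-V/def2-TZVP//B3LYP-D3(BJ)/def2-SVP in the gas phase. The blind forecast of -13.0 kcal/mol for the reaction energy in electronic energy between the separate, relaxed molecules of the two sides at ωB97M-V/def2-TZVP//B3LYP-D3(BJ)/def2-SVP in the gas phase lies 10.2 kcal/mol under the calculated value.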